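The forecaster had the two drawn structures, the list of changing bonds and the method before it, and no number from any calculation. The reactant is `O/[CH:9]=[C:4](\O)[CH:7]=[O:5]`, an open chain with an aldehyde group at C7 and hydroxyl groups on C4 and C9. The product is `O[CH:9]1[O:5][CH:7]=[C:4]1O`, a ring of four atoms.

What changes between the two drawings? C9-O5 forms. C4-C9 drops to a single bond, C4-C7 rises to a double bond, and C7-O5 drops to a single bond.

How high did the forecaster think the barrier would be? The forecaster reasoned that the product gives up the carbonyl double bond and the conjugation of the open chain. It reasoned that the hydroxyl group on C9 donates into the aldehyde and should stabilise the reactant. The forecaster thought that internal contacts of the hydroxyl groups and a rotation needed for closure would raise the barrier further. In the forecaster's view, the two oxygens on C9 in the product would give something back.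

What did it think of the transition state? The forecaster argued that a step costing this much energy should have a transition state like the ring. It expected C9 to be rotated and C9 and O5 to be close, guided by what it assumed for ring openings of this kind.

Bond orders (Wiberg, IAO basis) and IAO charges are ours, at B3LYP-D3(BJ)/def2-SVP on the geometries of the RGD1 data set. The saddle point and the energies are that set's own: electronic energies at B3LYP-D3/TZVP in the gas phase, each side as the set optimised it. The set assigned the saddle point to this reaction with a trained classifier, and it reports no path followed from it at a DFT level.

How close are the two atoms at the saddle point, where the reacting atoms form a ring of four atoms? The optimised structure has C9-O5 at 1.98 Å at the transition state. On this distance, the forecast of 1.93 Å for C9-O5 is 0.05 Å shorter than the calculated value and counts as a hit.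

What do the energies look like? The calculation finds a reaction energy that comes to 38.5 kcal/mol. For the back reaction there is an 11.7 kcal/mol reverse barrier above the product. The closure itself has a 50.2 kcal/mol barrier above the reactant. The blind forecast of 45.0 kcal/mol for the barrier lies 5.2 kcal/mol under the calculated value.

How far have the bonds come at the saddle point? The new bond appears as C9-O5 with a bond order of 0.47 at the transition state, and C9-O5 has made 47% of its change in bond order. Around the ring stand C4-C9 with a bond order of 1.11, C4-C7 with a bond order of 1.52 and C7-O5 with a bond order of 1.31. As to where that places the saddle point, the blind forecast that the transition state would be late does not hold: this is a central transition state.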